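Read `C[N:6]=[C:5]=O.O[C:2](O)=[O:1]>>C[N:6]1[C:5](=O)[O:1][C:2]1(O)O` from the reacting atoms outward: N6 carries a methyl group, C5 next to it carries a doubly bonded oxygen, and C2 carries two hydroxyl groups besides O1, its own doubly bonded oxygen. Sorted by what happens to the bonds, this step stands with steps that start from two molecules, from a public data set, recomputed alike, in which likewise a carbon-nitrogen bond forms, a carbon-oxygen bond forms, a carbon-nitrogen double bond becomes a single bond and a carbon-oxygen double bond becomes a single bond. The class takes in which changing bonds share an atom and leaves out all else in a structure; in size the members go up to 9 non-hydrogen atoms. The molecule with N6 and C5 is methyl isocyanate, in which C5 has a double bond to nitrogen on one side and a double bond to oxygen on the other. The second molecule is carbonic acid, a single carbon with three oxygens around it. The step joins these two molecules into one, and it uses the N6-C5 double bond of the isocyanate and the C2-O1 double bond of the acid. N6-C2 is a new bond, between the isocyanate nitrogen and the acid carbon. C5-O1 is a new bond, between the isocyanate carbon and the acid oxygen. N6-C5 drops to a single bond, and C2-O1 drops to a single bond. At the saddle point the reacting atoms form a ring of four atoms. New in the product is a four-membered ring, in which N6 bears the methyl group, C5 is a carbonyl carbon, O1 is the ring oxygen and C2 bears both hydroxyl groups. Electronic energies in the gas phase, barriers from the separated molecules; both levels on geometries from B3LYP-D3(BJ)/def2-SVP. From M06-2X/def2-TZVP to ωB97M-V/def2-TZVP this step's barrier goes from 35.3 kcal/mol to 33.0 kcal/mol: by -2.3 kcal/mol. Eight of ten of the 88 steps of its class computed alike show a move between -2.3 kcal/mol and -0.9 kcal/mol, with a median of -1.5 kcal/mol: this step lies at the lower edge of that span. For a next step computed alike expect the barrier at ωB97M-V/def2-TZVP within 0.8 kcal/mol of its barrier at M06-2X/def2-TZVP plus the class's median: the sum lay that near in eight of ten or more of the steps counted. Taken as it is, this step's barrier at M06-2X/def2-TZVP misses the one at ωB97M-V/def2-TZVP by 2.3 kcal/mol; the sum with the median, 33.8 kcal/mol, is 0.8 kcal/mol off, within the allowance. This step is one of the 88 steps counted.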